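`N#C[C:4]1=[CH:3][CH:8]=[CH:2]C1.FC(F)(F)[CH:7]=[O:1]>>N#C[C@:4]12C[C@H:2]([CH:8]=[CH:3]1)[O:1][C@H:7]2C(F)(F)F`

`N#C[C:4]1=[CH:3][CH:8]=[CH:2]C1.C[CH:7]=[O:1]>>C[C@H:7]1[C@@:4]2(C#N)C[C@H:2]([CH:8]=[CH:3]2)[O:1]1`

As drawn, from left to right, either reaction is a hetero-Diels-Alder reaction of a diene with a heterodienophile.

The two structures differ at a single place: on the aldehyde carbon C7, the trifluoromethyl member carries a trifluoromethyl group and the methyl member a methyl group. Everything else is common to both. The diene is a cyclopentadiene with a cyano group on C4; its conjugated carbons run C4, C3, C8, C2, and a methylene carbon closes the five-membered ring between C2 and C4. The heterodienophile is an aldehyde, trifluoroacetaldehyde in the trifluoromethyl member and acetaldehyde in the methyl member, with its carbon-oxygen double bond between C7 and O1. Two bonds form in each reaction: C4-C7 joins the cyano-bearing end of the diene to the aldehyde carbon, and C2-O1 joins the other end of the diene to the aldehyde oxygen. No two atoms bonded in the reactants are parted. C7-O1 drops to a single bond, C4-C3 drops to a single bond, C8-C2 drops to a single bond, and C3-C8 rises to a double bond. The varied group stands on C7, an atom that gains a bond. Each product is a bridged bicycle: a new six-membered ring of C4, C7, O1, C2, C8 and C3 has C3-C8 as its double bond and is spanned by the methylene carbon, with the cyano group on the bridgehead C4.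

Gaps of 1.0 kcal/mol or less are left uncalled; the barriers are given in electronic energy, in the gas phase; the geometries come from B3LYP-D3(BJ)/def2-SVP for both levels; for either member a barrier is the height above the separated molecules. Each member's transition state is the exo one; the endo paths are not compared here. The barriers at B3LYP-D3(BJ)/def2-SVP are 13.9 kcal/mol for the trifluoromethyl member and 20.3 kcal/mol for the methyl member: the trifluoromethyl member has the lower barrier, by 6.4 kcal/mol. At ωB97M-V/def2-TZVP the calculation gives 18.0 kcal/mol for the trifluoromethyl member and 23.0 kcal/mol for the methyl member; between the two lies a gap of 5.0 kcal/mol, the trifluoromethyl member being the lower. From B3LYP-D3(BJ)/def2-SVP to ωB97M-V/def2-TZVP the trifluoromethyl member's barrier moves by +4.1 kcal/mol and the methyl member's by +2.7 kcal/mol; the methyl member's barrier less the trifluoromethyl member's makes a gap of +6.4 kcal/mol before the change and of +5.0 kcal/mol after, a move of 1.4 kcal/mol. Across 509 counted pairs of 516 reactions in this class, barriers move by 5.1 kcal/mol in the median, gaps by 0.5 kcal/mol, each taken without its sign; in eight of ten pairs the gap moves by 0.9 kcal/mol at most; of the 357 pairs whose gap is called at B3LYP-D3(BJ)/def2-SVP, the order at ωB97M-V/def2-TZVP is the same in 331, the reverse in 1 and too close to call in 25; the count takes in this pair too. Where a further pair of the class comes in, the estimate of the gap at ωB97M-V/def2-TZVP is the gap at B3LYP-D3(BJ)/def2-SVP, to within 0.9 kcal/mol in eight cases of ten; a barrier by itself moves by 5.1 kcal/mol in the median, at least twice as far as a gap (0.5 kcal/mol); these numbers leave aside how near either level comes to the truth. With 1.4 kcal/mol, the move of this pair's gap lies beyond the allowance of 0.9 kcal/mol; the pair's order holds: the trifluoromethyl member has the lower barrier at B3LYP-D3(BJ)/def2-SVP and at ωB97M-V/def2-TZVP.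

How often such an estimate holds was counted on some computed cases of the class; for further cases it may hold less often.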